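The propyl member is `CCC[N+:4](=[CH2:6])[B-:9](F)(F)[CH2:7]/[CH:1]=[CH:2]/C>>CCC[N:4]([CH2:6][C@H:2](C)[CH:1]=[CH2:7])[B:9](F)F`, and the cyclopropyl member is `C/[CH:2]=[CH:1]/[CH2:7][B-:9](F)(F)[N+:4](C1CC1)=[CH2:6]>>C[C@H:2]([CH2:6][N:4](C1CC1)[B:9](F)F)[CH:1]=[CH2:7]`.

Taken from left to right as drawn, each of the two reactions is a transfer of the allyl group from boron to the imine carbon within the adduct of an allylborane with an imine, over a ring of six, giving an aminoborane.

Both members share the same labelled atoms, joined in the same way on each side, and they part only at one group. On the left-hand side of each stands a single molecule with two formal charges. N4 carries the plus and has a double bond to the methylene carbon C6. B9 carries the minus and is bonded to N4, to two fluorines and to the methylene carbon C7. C7 is joined to C1, and C1 has a trans double bond to C2, which bears a methyl group. On the right-hand side of each stands an uncharged molecule, with the formal charges on N4 and B9 gone. It has one new carbon-carbon bond, C2-C6, which makes C2 a stereocentre. C7-B9 is gone. C1-C7 rises to a double bond, C2-C1 drops to a single bond, and N4-C6 drops to a single bond. The changed group is a straight chain of three carbons in the propyl member and a ring of three carbons in the cyclopropyl member. On both sides it sits directly on N4, an atom whose bond to C6 changes.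

Reaction energies are ranked with their signs, the more negative being the lower, and not ranked at 1.0 kcal/mol or less apart; the same structures, those optimised in the gas phase, are used in both media; the reaction energies compared are electronic ones, from the single level B3LYP-D3(BJ)/def2-SVP; both reaction energies are defined alike: the difference between the reactant and the product, each at its lowest located minimum, with the left-hand side subtracted. The propyl member's reaction energy in the gas phase amounts to -21.0 kcal/mol, the cyclopropyl member's to -23.2 kcal/mol; the cyclopropyl member's reaction energy is the lower of the two, by 2.2 kcal/mol. The reaction energies in a conductor-like polarizable continuum model of toluene are -18.0 kcal/mol (the propyl member) and -20.0 kcal/mol (the cyclopropyl member), so that the cyclopropyl member lies 2.0 kcal/mol lower. The difference, the cyclopropyl member's reaction energy less the propyl member's, is itself a reaction energy: that of a formal exchange, the cyclopropyl member's reaction run forwards and the propyl member's run backwards. From the gas phase to the conductor-like model of toluene, +3.0 kcal/mol is the shift of the propyl member's reaction energy and +3.2 kcal/mol that of the cyclopropyl member's; that takes the difference from -2.2 kcal/mol to -2.0 kcal/mol: a change of 0.2 kcal/mol. Within the class (182 counted pairs from 134 reactions), a pair's difference changes by a median of 0.3 kcal/mol, against 3.0 kcal/mol for a reaction energy alone, both as sizes; in eight pairs out of ten the change is 0.6 kcal/mol or less; of 102 pairs with a lower member in the gas phase, that member is still the lower in the conductor-like model of toluene in 95, the other one in none, and the call is too close in 7; this pair was itself counted for the class. For a pair of the class that was not counted, take the difference as it stands in the gas phase and use that value in the conductor-like model of toluene: eight pairs out of ten stay within 0.6 kcal/mol; in 95 of the 102 ranked pairs the lower member stays the same; for a single reaction energy the median shift is 3.0 kcal/mol: at least twice a difference's 0.3 kcal/mol; whether the continuum model is right in itself, these counts do not say. In this pair the difference changes by 0.2 kcal/mol, within the rule's 0.6 kcal/mol; the cyclopropyl member stays the lower member, in the gas phase and in the conductor-like model of toluene.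

How often such an estimate holds was counted on some computed cases of the class; for further cases it may hold less often.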